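The bonds to account for in `COC(=O)CC[C:5]#[CH:2].C[S:8][OH:3]>>COC(=O)CC[C:5](=[CH2:2])[S@@:8](C)=[O:3]` are C2-H3 and C5-S8, which form, and O3-H3, which breaks. As drawn, from left to right, this step is a syn addition of a sulfenic acid to an alkyne over five centres, giving the vinyl sulfoxide. In the sulfur partner, S8 carries a methyl group and O3, and O3 carries H3. In the alkyne, C2 is the terminal carbon and C5 is the inner carbon, which bears a chain of two methylene groups ending in the methyl ester. H3 passes from O3 to C2, S8 attaches to C5, and S8 keeps O3 and its methyl group. C2-C5, a triple bond on the left, is drawn as a double bond on the right, with C2 now a methylene end, and O3-S8 rises from a single to a double bond. The ester group is drawn alike on both sides.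

The saddle point of this step and the minima on both sides were optimised at B3LYP-D3(BJ)/def2-SVP; every other level here is a single point on those geometries. How high is the barrier at each level, and how far does each value lie from that of the geometry's own level? What energy of reaction does each level give? Throughout, unless something else is named, an energy here is an electronic energy at B3LYP-D3(BJ)/def2-SVP in the gas phase and a barrier is counted from the separated molecules. The geometry's own level carries a barrier of 5.9 kcal/mol at B3LYP-D3(BJ)/def2-SVP in the gas phase, in electronic energy, above the separated molecules. The first single point keeps the basis set of the geometry and leaves out the dispersion term. That single point yields a barrier of 13.3 kcal/mol at B3LYP/def2-SVP//B3LYP-D3(BJ)/def2-SVP in the gas phase, in electronic energy, above the separated molecules. The next single point keeps the dispersion term and changes the basis set. Here the step has a barrier of 8.3 kcal/mol at B3LYP-D3(BJ)/def2-TZVP//B3LYP-D3(BJ)/def2-SVP in the gas phase, in electronic energy, above the separated molecules. Two further levels stand on that basis set. One of them assigns a barrier of 5.0 kcal/mol at PBE0-D3(BJ)/def2-TZVP//B3LYP-D3(BJ)/def2-SVP in the gas phase, in electronic energy, above the separated molecules. The other assigns a barrier of 12.6 kcal/mol at ωB97X-D/def2-TZVP//B3LYP-D3(BJ)/def2-SVP in the gas phase, in electronic energy, above the separated molecules.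

Now the energy of reaction, level by level in the same order. The geometry's own level assigns a reaction energy of -27.5 kcal/mol at B3LYP-D3(BJ)/def2-SVP in the gas phase, in electronic energy, between the separate, relaxed molecules of the two sides. The single point that leaves out the dispersion term assigns a reaction energy of -19.3 kcal/mol at B3LYP/def2-SVP//B3LYP-D3(BJ)/def2-SVP in the gas phase, in electronic energy, between the separate, relaxed molecules of the two sides. The next one comes to a reaction energy of -32.8 kcal/mol at B3LYP-D3(BJ)/def2-TZVP//B3LYP-D3(BJ)/def2-SVP in the gas phase, in electronic energy, between the separate, relaxed molecules of the two sides. The one after it comes to a reaction energy of -37.3 kcal/mol at PBE0-D3(BJ)/def2-TZVP//B3LYP-D3(BJ)/def2-SVP in the gas phase, in electronic energy, between the separate, relaxed molecules of the two sides. The final one comes to a reaction energy of -32.3 kcal/mol at ωB97X-D/def2-TZVP//B3LYP-D3(BJ)/def2-SVP in the gas phase, in electronic energy, between the separate, relaxed molecules of the two sides.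

The barriers now return, each set against the geometry's own level. For the first single point, in electronic energy in the gas phase, the change from B3LYP-D3(BJ)/def2-SVP to B3LYP/def2-SVP//B3LYP-D3(BJ)/def2-SVP raises the barrier, counted from the separated molecules, by 7.4 kcal/mol. For the next one, in electronic energy in the gas phase, the change from B3LYP-D3(BJ)/def2-SVP to B3LYP-D3(BJ)/def2-TZVP//B3LYP-D3(BJ)/def2-SVP raises the barrier, counted from the separated molecules, by 2.4 kcal/mol. For the one after it, in electronic energy in the gas phase, the change from B3LYP-D3(BJ)/def2-SVP to PBE0-D3(BJ)/def2-TZVP//B3LYP-D3(BJ)/def2-SVP moves the barrier, counted from the separated molecules, by 0.9 kcal/mol: the two values count as about the same. For the final one, in electronic energy in the gas phase, the change from B3LYP-D3(BJ)/def2-SVP to ωB97X-D/def2-TZVP//B3LYP-D3(BJ)/def2-SVP raises the barrier, counted from the separated molecules, by 6.7 kcal/mol.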